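What is the barrier of the step `C/[N:2]=[CH:6]/[CH-:1][N+:5]#[C:7]C1OCCO1>>C[n:2]1[cH:6][cH:1][n:5][c:7]1C1OCCO1`, and which number belongs to each kind of energy that can be quoted for it?

The bond to be made is C7-N2, and no bond has to be broken. Around it the drawn bonds are rewritten: C6-N2 drops to a single bond, C1-C6 rises to a double bond, and the triple bond C7-N5 drops to a double bond. On the left the chain runs from the methyl group on N2 through C6 and C1 to N5 and C7, with a negative formal charge on C1 and a positive one on N5. C7 also bears the ring with two oxygen atoms. On the right the chain has closed, and neither formal charge remains. The product holds a new five-membered ring, with the methyl group and the oxygen ring as its substituents. The step drawn here, read from left to right, is a ring closure of a C-imidoyl nitrile ylide to an imidazole.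

Two questions are open. How high is the saddle point above the open chain? And how far does that height move from one kind of energy to the next?

Unless something else is named, an energy here is an electronic energy at ωB97M-V/def2-TZVP on geometries from B3LYP-D3(BJ)/def2-SVP in the gas phase and a barrier is counted from the reactant at its lowest located minimum. The bare electronic energy of the saddle point gives a barrier of 2.9 kcal/mol at ωB97M-V/def2-TZVP//B3LYP-D3(BJ)/def2-SVP in the gas phase, in electronic energy, above the reactant at its lowest located minimum. Zero-point energy comes in next, and with it the calculation arrives at a barrier of 2.7 kcal/mol at ωB97M-V/def2-TZVP//B3LYP-D3(BJ)/def2-SVP in the gas phase, in electronic energy with zero-point energy, above the reactant at its lowest located minimum. As for the size of that correction, going from electronic energy to electronic energy with zero-point energy at B3LYP-D3(BJ)/def2-SVP in the gas phase moves the barrier, counted from the reactant at its lowest located minimum, by 0.2 kcal/mol: the two values count as about the same. Enthalpy is the next kind, and the saddle point comes to a barrier of 2.1 kcal/mol at ωB97M-V/def2-TZVP//B3LYP-D3(BJ)/def2-SVP in the gas phase, in enthalpy, above the reactant at its lowest located minimum. Seen on its own, going from electronic energy to enthalpy at B3LYP-D3(BJ)/def2-SVP in the gas phase moves the barrier, counted from the reactant at its lowest located minimum, by 0.8 kcal/mol: the two values count as about the same. The free energy follows, with a barrier of 3.6 kcal/mol at ωB97M-V/def2-TZVP//B3LYP-D3(BJ)/def2-SVP in the gas phase, in free energy (harmonic, 1 atm), above the reactant at its lowest located minimum.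

Does the treatment of the low modes move this number? The treatment after Grimme leads to a barrier of 3.3 kcal/mol at ωB97M-V/def2-TZVP//B3LYP-D3(BJ)/def2-SVP in the gas phase, in free energy (low modes after Grimme, 1 atm), above the reactant at its lowest located minimum.

One choice is left, the standard state. The standard state of a free energy is the reference pressure or concentration at which each species is taken to stand, and for a dissolved species that reference is a fixed molarity. The harmonic treatment then shows a barrier of 3.6 kcal/mol at ωB97M-V/def2-TZVP//B3LYP-D3(BJ)/def2-SVP in the gas phase, in free energy (harmonic, 1 M), above the reactant at its lowest located minimum. The treatment after Grimme shows a barrier of 3.3 kcal/mol at ωB97M-V/def2-TZVP//B3LYP-D3(BJ)/def2-SVP in the gas phase, in free energy (low modes after Grimme, 1 M), above the reactant at its lowest located minimum.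

What remains is where the step leads. The step has a -60.7 kcal/mol reaction energy at B3LYP-D3(BJ)/def2-SVP in the gas phase, in electronic energy, between the minima at the two ends of the path. It has a -67.5 kcal/mol reaction energy at ωB97M-V/def2-TZVP//B3LYP-D3(BJ)/def2-SVP in the gas phase, in electronic energy, between the minima at the two ends of the path.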